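Methyl member: `C[CH:9]=[N+:2]=[N-:5].CCN(C)[C:6]#[N:3]>>CCN(C)[C:6]1=[N:3][N:5]=[N:2][C@H:9]1C`

Hydrogen member: `[CH2:9]=[N+:2]=[N-:5].CCN(C)[C:6]#[N:3]>>CCN(C)[C:6]1=[N:3][N:5]=[N:2][CH2:9]1`

As drawn, from left to right, either reaction is a 1,3-dipolar cycloaddition of a diazo compound to a cyano group.

Same in both: the cyano partner. Its carbon is C6, its nitrogen is N3, and C6 also carries an amine nitrogen with one ethyl and one methyl group on it. That amine nitrogen stays out of the bond changes as drawn. The other molecule is the diazo compound, a chain of three atoms, C9, N2 and N5, with a formal positive charge on N2 and a formal negative charge on N5. Two bonds form in both reactions: C9-C6 and N5-N3. No bond is drawn as breaking. C9-N2 drops to a single bond, and C6-N3 drops to a double bond. Now the one difference, the group on C9: the methyl member has a methyl group there beside one hydrogen, and the hydrogen member has a second hydrogen in its place. This group stands directly on C9, an atom that gains a bond. Both products are rings of five atoms, in the order C6, N3, N5, N2, C9, with no formal charges. In the ring, C6 keeps the amine nitrogen and is double-bonded to N3, and N5 is double-bonded to N2. C9 bears hydrogen and methyl in the methyl member's product, drawn as one stereoisomer, and is a methylene in the hydrogen member's.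

At 1.0 kcal/mol or less a gap counts as too close to call; both members' barriers are counted from the separated molecules; each structure is optimised at B3LYP-D3(BJ)/def2-SVP, and the harmonic frequencies are computed on it at the same level; the level and the medium stay the same throughout: B3LYP-D3(BJ)/def2-SVP, in the gas phase; a free energy here means 298.15 K and an ideal gas at 1 atm for every molecule; from two separated molecules a barrier in free energy also counts the free motion that is lost when the two move as one at the saddle point, which the electronic energy leaves out.

The methyl member's barrier stands at 16.4 kcal/mol and the hydrogen member's at 18.1 kcal/mol in electronic energy; the gap is 1.7 kcal/mol, and the lower barrier is the methyl member's.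

The methyl member comes to a barrier of 31.1 kcal/mol in free energy, the hydrogen member to one of 31.6 kcal/mol; the gap, 0.5 kcal/mol, is too close to call.

With the change of the kind of energy the methyl member's barrier moves by +14.7 kcal/mol and the hydrogen member's by +13.5 kcal/mol; with its sign, as the hydrogen member's barrier less the methyl member's, the gap reads +1.7 kcal/mol and then +0.5 kcal/mol: a move of 1.2 kcal/mol.

Among 32 counted pairs that 31 reactions of the class form, a single barrier moves by a median of 13.7 kcal/mol, the gap of a pair by a median of 0.7 kcal/mol, signs left aside; eight of ten gaps stay within 1.2 kcal/mol; of the 23 pairs whose gap is called in electronic energy, the order in free energy is the same in 17, the reverse in none and too close to call in 6; the count takes in this pair too.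

For a further pair of this class, take the gap in electronic energy as the estimate of the gap in free energy, usually to within 1.2 kcal/mol; against a gap's 0.7 kcal/mol, a barrier's own median move is 13.7 kcal/mol: twice as much or more; what is counted is what the change of the kind of energy does to a pair's gap, not the error of the harmonic treatment.

Here the gap moves by 1.2 kcal/mol, which is within the allowance of 1.2 kcal/mol; and the order that is called in electronic energy cannot be called in free energy.

How often such an estimate holds was counted on some computed cases of the class; for further cases it may hold less often.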